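A: `[H]/N=[CH:10]/[N:12]=[C:3](O)O>>N=[C:10]=[N:12][CH:3](O)O` and `C[c:8]1o[c:9](=O)[n:11](C)[c:2]1N>>C[C@@:8]1(/[C:2](N)=[N:11]/C)O[C:9]1=O`. Do the barrier of the hydrogen shift from carbon to carbon in the open chain and the barrier of the contraction of the five-membered ring to a three-membered one lie close to each other, in electronic energy and also in free energy?
B: Start with the open chain and say what C10 carries.
A: The reactant of the first reaction is `[H]/N=[CH:10]/[N:12]=[C:3](O)O`. Its backbone is a chain of a terminal nitrogen, C10, N12 and C3. The terminal nitrogen bears a hydrogen and is doubly bonded to C10. C10 carries H10 and is singly bonded to N12. N12 is doubly bonded to C3, and C3 bears two hydroxyl groups.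
B: C3 has three neighbours there, N12 and two oxygens.
A: In the product `N=[C:10]=[N:12][CH:3](O)O` it has a fourth, H10. C10-H10 breaks and C3-H10 forms. C10-N12 rises to a double bond, and C3-N12 drops to a single bond.
B: Then C10 ends with two double bonds to nitrogen.
A: Yes. C10 is doubly bonded to the terminal nitrogen and to N12, and it has no hydrogen left. C3 has four single bonds: to N12, to the former H10 and to the two hydroxyl oxygens.
B: Count the bonds to hydrogen in the chain.
A: Four at the start: one on the terminal nitrogen, one on C10 and one on each hydroxyl oxygen. Four again at the end, with the former H10 now on C3.
B: Name the ring that H10 travels across.
A: The reacting atoms C10, H10, C3 and N12 form a ring of four at the saddle point. N12 is the atom bonded to both carbons.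
B: Now the ring compound, beginning at C8.
A: The reactant of the second reaction is `C[c:8]1o[c:9](=O)[n:11](C)[c:2]1N`. Its ring has five atoms: C8, the ring oxygen, C9, N11 and C2. C8 carries a methyl group, C9 a carbonyl oxygen, N11 a second methyl group and C2 an amino group. Drawn with localised bonds, the one carbon-carbon double bond of the ring joins C2 and C8.
B: N11 is tied to both C9 and C2.
A: It gives up one of them. N11-C9 breaks and C9-C8 forms. N11-C2 rises to a double bond, and C2-C8 drops to a single bond. The product is `C[C@@:8]1(/[C:2](N)=[N:11]/C)O[C:9]1=O`.
B: Describe what C8 holds at the end.
A: C8 has four single bonds: to its methyl group, to the ring oxygen, to C9 and to C2. C8, the oxygen and C9 make a ring of three atoms, and C9 keeps its carbonyl oxygen. Outside that ring, C2 bears the amino group and is doubly bonded to N11, which keeps its methyl group.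
B: The atoms that take part there are C8, C9, N11 and C2.
A: They too form a ring of four at the saddle point.
B: Count the bonds to hydrogen on the methyl groups and the amino group.
A: Eight: three on each methyl group and two on the amino nitrogen. The product has the same eight, on the same atoms.
B: Set the two side by side, group by group.
A: In each drawing one bond forms, one breaks, one single bond becomes double and one double bond becomes single. In each a nitrogen ends in a new double bond to carbon. The chain is open at the start and open at the end; the ring compound opens a ring of five and closes a ring of three. What moves in the chain is a hydrogen, from one carbon to another. What moves in the ring compound is a carbonyl carbon, from nitrogen to carbon. The chain has hydroxyl groups and no methyl group; the ring compound has two methyl groups, an amino group and a carbonyl group. Sorted by what moves and by the count of molecules, in the first reaction a hydrogen is among the atoms whose bonds form or break, in the second reaction none is; both start from one molecule and end as one. Each barrier is counted from the minimum at the reactant end of the path; all stand at ωB97M-V/def2-TZVP on geometries from B3LYP-D3(BJ)/def2-SVP in the gas phase. Zero-point and thermal terms come from a frequency calculation at B3LYP-D3(BJ)/def2-SVP, at 298.15 K. From electronic energy to free energy, the first reaction's barrier in kcal/mol reads 70.3 (electronic energy), 65.8 (zero-point energy added), 65.8 (enthalpy), 66.3 (free energy, harmonic, 1 atm), 66.1 (free energy, low modes after Grimme, 1 M). The barrier of the second reaction, kind by kind, in kcal/mol: 69.9 (electronic energy), 67.0 (with zero-point energy), 67.1 (enthalpy), 66.7 (free energy, harmonic, 1 atm), 66.8 (free energy, low modes after Grimme, 1 M). From 1 atm to 1 M neither free-energy barrier moves: in each reaction one species becomes one saddle point. Apart from the standard state, the last step moves the first reaction's barrier by -0.2 and the second's by +0.1 kcal/mol: the low modes' treatment after Grimme.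
B: H10 is the one hydrogen that changes partner.
A: For the hydrogen shift in the chain and the ring contraction, adding zero-point energy moves the first reaction's barrier by -4.5 and the second reaction's by -2.9 kcal/mol: the first reaction's step is the lower by 1.6 kcal/mol. Counted off the drawings, the chain has four bonds to hydrogen and the ring compound eight; above 2,500 cm-1 the first reaction has four modes in the reactant and three at the saddle point, the second eight and eight; in both the first count equals the number of bonds to hydrogen atoms. With C10-H10 the bond that breaks in the chain, of the two zero-point steps the modes above 2,500 cm-1 give -4.1 in the first reaction and +0.1 kcal/mol in the second, 4.2 kcal/mol apart, the lower in the first reaction; all other modes together give -0.4 in the first and -3.0 kcal/mol in the second. Hydrogen moves in the chain and a carbonyl carbon in the ring compound, and the zero-point step is the lower where a hydrogen is among the atoms whose bonds form or break, as in 79 of 100 pairs of this kind. The modes above 2,500 cm-1 are the stretches of the bonds to hydrogen; in the first reaction the hydrogen whose bond breaks has no such stretch at the saddle point, and that stretch's zero-point energy comes off the barrier. Beside other hydrogen shifts of its sort, -4.5 kcal/mol is the first reaction's zero-point step; the 830 reactions from one molecule, where a hydrogen goes from carbon to carbon, have a median of -3.7, with the first tenth at -5.2 and the last at -2.7 kcal/mol: it lies between the two tenths. Turning to the ring contraction, -2.9 kcal/mol is the second reaction's zero-point step; the 2,894 reactions from one molecule with no hydrogen among the atoms whose bonds form or break, whose changing bonds close a ring of four, have a median of -1.9, with the first tenth at -3.3 and the last at -0.8 kcal/mol: it lies between the two tenths. On the hydrogen shift set against the ring contraction, in electronic energy and in free energy (low modes after Grimme, 1 M) alike the two barriers lie within 1.0 kcal/mol of each other.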